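Begin with the ring of atoms in which the bonds change, five of them in the product of this reaction: `COC(=O)[C:1](C)=[N+:5]=[N-:7].COC[N:2]=[CH2:6]>>COC[N:2]1[N:7]=[N:5][C@:1](C)(C(=O)OC)[CH2:6]1`. The step drawn here, read from left to right, is a 1,3-dipolar cycloaddition of a diazo compound to an imine. What do you have on the left? One molecule is the diazo compound, a chain of C1, N5 and N7, with a formal positive charge on N5 and a formal negative charge on N7. The other is the imine, with its double bond between N2 and C6. And on the right? You have one neutral molecule, whose ring runs from N2 through N7, N5, C1 and C6 and back to N2. Which bonds are new? C1-C6 forms, joining carbon to carbon, and N7-N2 forms, joining nitrogen to nitrogen. Which bonds change as drawn? The double bond C1-N5 drops to a single bond, and the double bond C6-N2 drops to a single bond. Both formal charges are gone from the product. What sits at the reacting atoms? C1 carries a methyl group and an ester group, and in the product it is a stereocentre, drawn in one configuration. C6 is a methylene end with two hydrogens, and N2 carries a methoxymethyl group. The geometries, the harmonic frequencies and the energies all come from one level, B3LYP-D3(BJ)/def2-SVP in the gas phase; throughout this class two molecules become one; for both reaction energies the reactant side's energy is taken off the product side's: a difference between the separate, relaxed molecules of the two sides; each species counts as an ideal gas at 1 atm, 298.15 K. This step has an electronic reaction energy of -24.6 kcal/mol; in free energy it stands at -6.3 kcal/mol: a correction of +18.3 kcal/mol. By itself the entropy term is +15.0 kcal/mol: of two molecules' translation and rotation only one molecule's is left in the product; zero-point energy and thermal enthalpy make up the other +3.3 kcal/mol of the correction. Across all classes, over 22,021 computed steps in which two molecules become one (none larger than 28 non-hydrogen atoms), the middle one of the corrections is +18.1 kcal/mol; four in five stay between +16.1 kcal/mol and +19.7 kcal/mol; for a step whose class is not counted, that gives: electronic reaction energy plus 18.1 kcal/mol, margin 2.0 kcal/mol. That margin comes from the classes counted, most of them cycloadditions, and does not hold for every class: many steps that join two molecules add only about 15 kcal/mol. Within the class, over 68 counted steps, the correction has its median at +18.6 kcal/mol; +17.5 kcal/mol to +19.5 kcal/mol holds four of five; this step's own correction lies inside that range. To estimate the reaction energy in free energy of a further step of this class, add 18.6 kcal/mol to its electronic reaction energy and allow 1.1 kcal/mol, as far as that range reaches from the median; it is the correction's spread that the margin measures: how accurate the reaction energy is at this level is another matter. This step by the coarser rule: -6.5 kcal/mol, against -6.3 kcal/mol from the calculation, a gap of 0.2 kcal/mol, inside that rule's margin of 2.0 kcal/mol. By the class's median, -24.6 kcal/mol plus 18.6 kcal/mol, the estimate for this step is -6.0 kcal/mol: a gap of 0.3 kcal/mol to the computed -6.3 kcal/mol, inside the class's margin of 1.1 kcal/mol; the nearer estimate is the coarser one.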